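Question: what does "the barrier" mean for the ring closure between `[CH2:2]=[CH:4][C:3](=[CH2:8])C1CC1` and `[CH2:7]=[C:1](Cl)C=O`, and how does the number depend on the kind of energy and on the zero of the count?

Read the groups off the structures. In the diene, C3 carries a cyclopropyl group, while C2 and C8 are unsubstituted methylene ends. In the dienophile, C1 carries both a chlorine atom and a formyl group, and C7 is a methylene end. C2-C7 forms and C8-C1 forms, giving `O=C[C@@]1(Cl)CCC=C(C2CC2)C1`. The reacting atoms make a ring of six atoms at the transition state, which is endo, with the formyl group s-cis to the dienophile's double bond.

The forecaster reasoned that the cyclopropyl group would feed electron density into the diene. It reasoned that chlorine and the formyl group would pull density out of the dienophile's double bond, so that the two pairings should suit the polarization of both partners (probably a mistake about the pairings, since the usual polarization would match the nucleophilic C8 with the electrophilic C7, not with C1). Against this it expected a cost for making C1 a quaternary carbon. For the reaction energy the forecaster reasoned that trading two pi bonds for two sigma bonds should release energy, and that lost conjugation of the formyl and cyclopropyl groups should trim the release, though it was mistaken about the cyclopropyl group, which is still conjugated with a double bond in the product.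

Now the convention: barriers are counted from the separated molecules; unless something else is named they are given in electronic energy, in the gas phase, at ωB97M-V/def2-TZVP//B3LYP-D3(BJ)/def2-SVP. The saddle point then has a barrier in electronic energy above the separated molecules at ωB97M-V/def2-TZVP//B3LYP-D3(BJ)/def2-SVP in the gas phase that comes to 14.8 kcal/mol. On the height, the blind forecast of 14.0 kcal/mol for the barrier in electronic energy above the separated molecules at ωB97M-V/def2-TZVP//B3LYP-D3(BJ)/def2-SVP in the gas phase lies 0.8 kcal/mol under the calculated value and counts as a hit. The blind forecast of -38.0 kcal/mol for the reaction energy in electronic energy between the separate, relaxed molecules of the two sides at ωB97M-V/def2-TZVP//B3LYP-D3(BJ)/def2-SVP in the gas phase lies 11.5 kcal/mol over the calculated value.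

Next, the kinds of energy. With the vibrational ground level included, going from electronic energy to electronic energy with zero-point energy at B3LYP-D3(BJ)/def2-SVP in the gas phase raises the barrier, counted from the separated molecules, by 1.5 kcal/mol. The enthalpy of activation is the enthalpy of the transition state minus that of the starting point, that is, the electronic difference with zero-point and thermal terms added. For this step, going from electronic energy to enthalpy at B3LYP-D3(BJ)/def2-SVP in the gas phase moves the barrier, counted from the separated molecules, by 0.9 kcal/mol, which counts as about the same. The free-energy count yields a barrier in free energy (harmonic, 1 atm) above the separated molecules at ωB97M-V/def2-TZVP//B3LYP-D3(BJ)/def2-SVP in the gas phase that comes to 28.4 kcal/mol. Treating the low modes after Grimme leads to a barrier in free energy (low modes after Grimme, 1 atm) above the separated molecules at ωB97M-V/def2-TZVP//B3LYP-D3(BJ)/def2-SVP in the gas phase that comes to 29.7 kcal/mol. Changing the standard state leaves a barrier in free energy (low modes after Grimme, 1 M) above the separated molecules at ωB97M-V/def2-TZVP//B3LYP-D3(BJ)/def2-SVP in the gas phase that comes to 27.8 kcal/mol.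

Finally, the starting point. The two partners form a complex, and from it the calculation finds a barrier in electronic energy above the complex of the two partners at ωB97M-V/def2-TZVP//B3LYP-D3(BJ)/def2-SVP in the gas phase that comes to 18.1 kcal/mol.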